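On seeing `C=C(N)/C=C\C` and `CC1C=C(N)C1` side by side, the forecaster thought of a ring closure in which the two ends of an open chain of four carbons must twist toward each other until they meet. What the drawn structures show is plain enough. The labelled reaction is `C/[CH:5]=[CH:8]\[C:1](N)=[CH2:6]>>C[CH:5]1[CH2:6][C:1](N)=[CH:8]1`. C5 carries a methyl group and C1 carries the amino group. C5-C6 forms, so the chain C6, C1, C8, C5 becomes a ring of four atoms. C1-C6 drops to a single bond, C8-C5 drops to a single bond, and C1-C8 rises to a double bond.

The forecaster reasoned that the small ring should lie above the open chain in energy, and it reasoned that the climb from the open side would therefore be the larger of the two directions. The forecaster argued that the amino group would stabilise the open reactant somewhat more than the twisted transition state. The forecaster held that the methyl group on C5 would be pushed toward C6 during the closure, and it thought that this would cost the transition state more than the reactant. Both effects were expected to add to the height of the barrier. The forecaster inferred that an energetically costly closure should have a transition state close to the product in character. The forecaster pictured the two ends as already drawn in, and it expected the new bond to be still longer than an ordinary single bond.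

The geometry is the place to begin. The calculation gives C5-C6 measuring 2.19 Å at the transition state, against C5-C6 measuring 1.57 Å at the product end of the path. How far the electrons have moved needs a convention: the charges are IAO charges and the bond orders are of Wiberg's kind, in the IAO basis, at B3LYP-D3(BJ)/def2-SVP. On that footing the calculation gives C5-C6 with a bond order of 0.57 at the transition state, and C5-C6 stands at 55% of its change in bond order. The other three bonds of the ring appear as C1-C6 with a bond order of 1.30, C1-C8 with a bond order of 1.45 and C8-C5 with a bond order of 1.36. The charges on the two joining carbons can be read at both places. At the start the calculation finds a charge of -0.40 e on C6 at the reactant end of the path and a charge of -0.11 e on C5. At the saddle point it finds a charge of -0.34 e on C6 at the transition state and a charge of -0.05 e on C5. As for the course of the change, the path has a single stage.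

The energies come next, and their convention is stated once: energies are given in electronic energy at ωB97M-V/def2-TZVP//B3LYP-D3(BJ)/def2-SVP in the gas phase, unless something else is named, and a barrier is counted from the minimum at the reactant end of the path. The calculation gives a barrier of 46.3 kcal/mol in electronic energy above the minimum at the reactant end of the path at ωB97M-V/def2-TZVP//B3LYP-D3(BJ)/def2-SVP in the gas phase. For the balance between open chain and ring it gives a reaction energy of 4.9 kcal/mol in electronic energy between the minima at the two ends of the path at ωB97M-V/def2-TZVP//B3LYP-D3(BJ)/def2-SVP in the gas phase.

The guesses can now be taken item by item. On the height of the climb, the blind forecast of 40.0 kcal/mol for the barrier in electronic energy above the minimum at the reactant end of the path at ωB97M-V/def2-TZVP//B3LYP-D3(BJ)/def2-SVP in the gas phase came out 6.3 kcal/mol too low. On the length of the new bond, the blind forecast of 2.14 Å for C5-C6 at the transition state came out 0.05 Å too short, which counts as a hit. On the place of the saddle point along the path, the blind forecast that the transition state would be late does not hold: the transition state is central.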